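The chloro member: `O=[N+]([O-])c1ccc([C:5]2=[CH:7][C@H:9]3[O:6][C:8](=O)[C@:3]2(Cl)[CH:4]=[CH:2]3)cc1>>O=[C:8]=[O:6].O=[N+]([O-])c1ccc(-[c:5]2[c:3](Cl)[cH:4][cH:2][cH:9][cH:7]2)cc1`

The trifluoromethyl member: `O=[N+]([O-])c1ccc([C:5]2=[CH:7][C@H:9]3[O:6][C:8](=O)[C@:3]2(C(F)(F)F)[CH:4]=[CH:2]3)cc1>>O=[C:8]=[O:6].O=[N+]([O-])c1ccc(-[c:5]2[c:3](C(F)(F)F)[cH:4][cH:2][cH:9][cH:7]2)cc1`

Each of the two reactions drawn here, read from left to right, is a retro-Diels-Alder loss of carbon dioxide from the bicyclic adduct of a 2-pyrone and an alkyne.

The chloro member and the trifluoromethyl member differ at one position, the group on C3: a chlorine atom in the chloro member, a trifluoromethyl group in the trifluoromethyl member. The rest of the two reactants is drawn alike. Each reactant is a bicyclic lactone with two bridgehead carbons, C3 and C9, joined by three bridges of two atoms each. One bridge is the lactone unit, with the carbonyl carbon C8 bound to C3 and the ring oxygen O6 bound to C9. Another is the double bond C4-C2, and the third is the double bond C5-C7, in which C5 stands next to C3 and carries a para-nitrophenyl group. C3 is bound to C8, C4, C5 and the varied group; C9 is bound to O6, C2, C7 and a hydrogen atom. In both reactions two bonds break, C3-C8 and C9-O6, and no bond forms between atoms that were apart in the reactant. The varied group sits directly on C3, one end of the breaking bond C3-C8. C8, O6 and the carbonyl oxygen make up the carbon dioxide. The ring of C3, C4, C2, C9, C7 and C5 is a benzene ring in the second product, with the chlorine atom or the trifluoromethyl group on C3 and the para-nitrophenyl group on the neighbouring C5.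

Each structure is the one optimised in the gas phase, with the solvent model added by a single-point calculation; the two barriers have the same kind of zero: the reactant at its lowest located minimum; the kind of energy and the level stay the same throughout: electronic energy, at B3LYP-D3(BJ)/def2-SVP; a gap is called only where it is larger than 1.0 kcal/mol.

In the gas phase one finds a barrier of 13.0 kcal/mol for the chloro member and of 14.1 kcal/mol for the trifluoromethyl member; between the two lies a gap of 1.1 kcal/mol, the chloro member being the lower.

In a conductor-like polarizable continuum model of toluene the barrier is 12.8 kcal/mol for the chloro member and 13.7 kcal/mol for the trifluoromethyl member, a gap of 0.9 kcal/mol: too close to call.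

Between the gas phase and the conductor-like model of toluene the two barriers move by -0.2 kcal/mol (the chloro member) and -0.4 kcal/mol (the trifluoromethyl member): the gap (the trifluoromethyl member's barrier less the chloro member's) goes from +1.1 kcal/mol to +0.9 kcal/mol and so moves by 0.2 kcal/mol.

For the 329 pairs counted in this class, which 247 reactions make up, a gap moves by 0.2 kcal/mol in the median where a barrier moves by 0.5 kcal/mol (sizes alone), and by 0.4 kcal/mol or less in eight pairs of ten; the order that is called in the gas phase, in 129 pairs, stands in the conductor-like model of toluene in 115, is turned round in none and is too close to call in 14; this pair is among those counted.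

When a further pair of the class is taken up, the gap in the conductor-like model of toluene is usually found within 0.4 kcal/mol of the gap in the gas phase; against a gap's 0.2 kcal/mol, a barrier's own median move is 0.5 kcal/mol: twice as much or more; what is counted is what the change of medium does to a pair's gap, not the error of the continuum model.

Worked on this pair: a move of 0.2 kcal/mol, within the allowance of 0.4 kcal/mol; the order of the two is called in the gas phase and too close to call in the conductor-like model of toluene.

How often such an estimate holds was counted on some computed cases of the class; for further cases it may hold less often.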